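`C[C:6](=[O:5])[O:7][CH2:1][CH2:3]c1ccccn1`

I start with what hangs on the reacting atoms. C1 is a methylene end bonded to O7 of the ester group. C3 sits next to it, carries H3 and bears a pyridine ring through the carbon beside the ring nitrogen. C6 carries a methyl group, O7 and the carbonyl oxygen O5. I write the step down: `C[C:6](=[O:5])[O:7][CH2:1][CH2:3]c1ccccn1>>C[C:6]([OH:5])=[O:7].c1ccc([CH:3]=[CH2:1])nc1`. The step drawn here, read from left to right, is an ester pyrolysis (syn elimination of an acid from a carboxylic or carbonic ester). So what changes? H3-O5 forms. H3-C3 breaks. C1-O7 breaks. C3-C1 rises to a double bond. O7-C6 rises to a double bond, and C6-O5 drops to a single bond. I count the ring at the transition state: H3, C3, C1, O7, C6 and O5 make six atoms.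

How high should this go? The forecaster reasoned that the pyridine ring would conjugate with the double bond growing at C3. It thought that this would stabilize the transition state. The forecaster argued that the ring nitrogen would make H3 a bit more acidic. One would expect the barrier to sit somewhat below that of an unactivated ester elimination. The forecaster judged that the bonds traded would leave the step mildly uphill in electronic energy. It thought that conjugation with the ring would trim that climb.

Now I fix the terms: barriers are counted from the reactant at its lowest located minimum; unless something else is named they are given in electronic energy, in the gas phase, at ωB97M-V/def2-TZVP//B3LYP-D3(BJ)/def2-SVP. The calculation gives a barrier in electronic energy above the reactant at its lowest located minimum at ωB97M-V/def2-TZVP//B3LYP-D3(BJ)/def2-SVP in the gas phase that comes to 47.1 kcal/mol. The blind forecast of 45.0 kcal/mol for the barrier in electronic energy above the reactant at its lowest located minimum at ωB97M-V/def2-TZVP//B3LYP-D3(BJ)/def2-SVP in the gas phase lies 2.1 kcal/mol under the calculated value.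

I walk through the kinds of energy from here. Zero-point energy is the first stop, with a barrier in electronic energy with zero-point energy above the reactant at its lowest located minimum at ωB97M-V/def2-TZVP//B3LYP-D3(BJ)/def2-SVP in the gas phase that comes to 42.6 kcal/mol. Enthalpy is the next stop, with a barrier in enthalpy above the reactant at its lowest located minimum at ωB97M-V/def2-TZVP//B3LYP-D3(BJ)/def2-SVP in the gas phase that comes to 42.5 kcal/mol. Free energy comes then, and I note a barrier in free energy (harmonic, 1 atm) above the reactant at its lowest located minimum at ωB97M-V/def2-TZVP//B3LYP-D3(BJ)/def2-SVP in the gas phase that comes to 43.5 kcal/mol. Grimme's treatment of low modes gives each vibration an entropy between that of a harmonic oscillator and that of a free rotor, the softer vibration lying closer to the rotor, while zero-point energy and enthalpy stay harmonic. With that treatment I get a barrier in free energy (low modes after Grimme, 1 atm) above the reactant at its lowest located minimum at ωB97M-V/def2-TZVP//B3LYP-D3(BJ)/def2-SVP in the gas phase that comes to 43.0 kcal/mol. The standard state is my last change. The harmonic treatment gives a barrier in free energy (harmonic, 1 M) above the reactant at its lowest located minimum at ωB97M-V/def2-TZVP//B3LYP-D3(BJ)/def2-SVP in the gas phase that comes to 43.5 kcal/mol, and the low-mode treatment gives a barrier in free energy (low modes after Grimme, 1 M) above the reactant at its lowest located minimum at ωB97M-V/def2-TZVP//B3LYP-D3(BJ)/def2-SVP in the gas phase that comes to 43.0 kcal/mol.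

Where else can the count start? The calculation also has a barrier in electronic energy above the minimum at the reactant end of the path at ωB97M-V/def2-TZVP//B3LYP-D3(BJ)/def2-SVP in the gas phase that comes to 47.0 kcal/mol.

Last comes where the step leads. I write down a reaction energy in electronic energy between the minima at the two ends of the path at B3LYP-D3(BJ)/def2-SVP in the gas phase that comes to 10.9 kcal/mol. I also take a reaction energy in electronic energy between the minima at the two ends of the path at ωB97M-V/def2-TZVP//B3LYP-D3(BJ)/def2-SVP in the gas phase that comes to 12.0 kcal/mol. I end the count on a reaction energy in electronic energy between the separate, relaxed molecules of the two sides at ωB97M-V/def2-TZVP//B3LYP-D3(BJ)/def2-SVP in the gas phase that comes to 16.7 kcal/mol. The blind forecast of 10.0 kcal/mol for the reaction energy in electronic energy between the separate, relaxed molecules of the two sides at ωB97M-V/def2-TZVP//B3LYP-D3(BJ)/def2-SVP in the gas phase lies 6.7 kcal/mol under the calculated value.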